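Start with what the drawing shows. The diene `[CH2:9]=[CH:2]/[CH:1]=[CH:6]\C#N` runs from C6 through C1 and C2 to C9; C6 bears a cyano group, C9 is a plain methylene end. The partner `N#C/[CH:5]=[CH:8]/Cl` has a cyano group on C5 and a chlorine on C8, across the C8-C5 double bond. In the product `N#C[C@H:5]1[C@@H:6](C#N)[CH:1]=[CH:2][CH2:9][C@@H:8]1Cl` two bonds form, C9-C8 and C6-C5. C2-C1 rises to a double bond, while C9-C2, C1-C6 and C8-C5 drop to single bonds. The two cyano-bearing carbons end up as neighbours in a six-membered ring, and the chlorine-bearing carbon sits next to them. The path treated is the exo one.

How high a climb would one guess from this alone? The forecaster reasoned that both partners are short of electrons, since each carries a cyano group. It thought the chlorine would add little pull of its own. The forecaster argued that the cyano group on C6 would get in the way of the bond to C5, and that C6 would pay a price for giving up its conjugation. It therefore expected a barrier somewhat over that of an unsubstituted case. For the reaction energy, the forecaster reasoned that trading two pi bonds for two sigma bonds should release a great deal. It expected that gain to be trimmed by the lost conjugation of both cyano groups and by the neighbouring substituents on the new ring.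

Now the numbers need a convention: the level is ωB97M-V/def2-TZVP//B3LYP-D3(BJ)/def2-SVP in the gas phase and the energies are given in electronic energy, unless something else is named; a barrier is counted from the separated molecules. For the saddle point the calculation finds a barrier of 27.7 kcal/mol in electronic energy above the separated molecules at ωB97M-V/def2-TZVP//B3LYP-D3(BJ)/def2-SVP in the gas phase. The blind forecast of 25.0 kcal/mol for the barrier in electronic energy above the separated molecules at ωB97M-V/def2-TZVP//B3LYP-D3(BJ)/def2-SVP in the gas phase lies 2.7 kcal/mol under the calculated value. On the energy of the whole step, the blind forecast of -37.0 kcal/mol for the reaction energy in electronic energy between the separate, relaxed molecules of the two sides at ωB97M-V/def2-TZVP//B3LYP-D3(BJ)/def2-SVP in the gas phase lies 5.6 kcal/mol over the calculated value.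

That is only one way of quoting the climb. Zero-point energy is the vibrational energy that a molecule keeps even at absolute zero. With it included the result is a barrier of 29.1 kcal/mol in electronic energy with zero-point energy above the separated molecules at ωB97M-V/def2-TZVP//B3LYP-D3(BJ)/def2-SVP in the gas phase. The next kind yields a barrier of 28.2 kcal/mol in enthalpy above the separated molecules at ωB97M-V/def2-TZVP//B3LYP-D3(BJ)/def2-SVP in the gas phase. Then comes a barrier of 42.3 kcal/mol in free energy (harmonic, 1 atm) above the separated molecules at ωB97M-V/def2-TZVP//B3LYP-D3(BJ)/def2-SVP in the gas phase. Treating the soft vibrations differently leads to a barrier of 42.8 kcal/mol in free energy (low modes after Grimme, 1 atm) above the separated molecules at ωB97M-V/def2-TZVP//B3LYP-D3(BJ)/def2-SVP in the gas phase. Changing the standard state leaves a barrier of 40.4 kcal/mol in free energy (harmonic, 1 M) above the separated molecules at ωB97M-V/def2-TZVP//B3LYP-D3(BJ)/def2-SVP in the gas phase.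

The method matters as well: on the geometries optimised at B3LYP-D3(BJ)/def2-SVP, the saddle point's and those of the minima on both sides, the barrier in electronic energy above the separated molecules in the gas phase comes to 20.4 kcal/mol at B3LYP-D3(BJ)/def2-SVP, 24.3 kcal/mol at B3LYP-D3(BJ)/def2-TZVP, 26.7 kcal/mol at ωB97X-D/6-311+G(d,p), 29.1 kcal/mol at ωB97X-D/def2-TZVP and 27.7 kcal/mol at ωB97M-V/def2-TZVP. Last, the surroundings. Going from the gas phase to the SMD (solvation model based on density) continuum model of toluene at B3LYP-D3(BJ)/def2-SVP, in electronic energy, moves the barrier, counted from the separated molecules, by 0.1 kcal/mol, which counts as about the same. For the polar medium, going from the gas phase to the SMD (solvation model based on density) continuum model of acetonitrile at B3LYP-D3(BJ)/def2-SVP, in electronic energy, lowers the barrier, counted from the separated molecules, by 1.7 kcal/mol.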